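Start with what is drawn: `C(C/C=C1/[C@@:6]([O:7][C:2](=[O:8])C)([C@H]2[C@H](C[C@@H](C)C/C2=N\O)O1)[CH3:1])(C)C>>[C:2](C)(=[O:7])[OH:8].CC(C/C=C1\O[C@H]2C[C@H](C/C([C@H]2[C:6]1=[CH2:1])=N\O)C)C`

The forecaster pictured a single concerted act in which O8 would take H1 from C1 as the O7-C6 bond opened. How far would each of those bonds have to go? The forecaster reasoned that O7-C6 would stretch well beyond the point reached by the transfer of H1. It expected considerable cationic character on C6 and a leaving group resembling an acetate ion. The forecaster pictured a tight ion pair whose basic carbonyl oxygen would remove a proton from the methyl group.

What would that cost? The forecaster judged C6 to be tertiary and allylic, so its positive charge should be well stabilised. That should put the barrier clearly below that of a simple tertiary acetate. The forecaster reasoned that the ring oxygen would sit on the central carbon of the incipient allyl cation and would withdraw inductively. The oxime carbon next to the ring junction was thought to withdraw mildly. The forecaster concluded that the benefit would be mostly allylic.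

And the geometry? The forecaster inferred a long O7-C6 bond from the advanced ionisation. It expected H1 to be substantially engaged at the saddle point, with C1-H1 moderately stretched.

As drawn, the step is a loss of acetic acid from an acetate.

The drawing shows that O7 leaves C6 and that H1 moves from C1 to O8. It says nothing about energies or distances, and those are what have to be known. On what scale should the height be read? Gas-phase free energy (Grimme's treatment of low modes, 1 atm and 298 K) is meant, measured from the starting minimum. The source of both energies and geometries is the neural network potential OrbMol v2. The potential mimics ωB97M-V with def2-TZVPD. A small network taught on like steps at the potential's target DFT level adjusted the electronic energies and left the geometries unchanged.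

How high is the climb, then? The reactant faces a 38.2 kcal/mol barrier. The blind guess of 32.0 kcal/mol for the barrier lies 6.2 kcal/mol under the calculated value. What separates the two sides of the step? The computation finds a reaction energy that comes to 1.9 kcal/mol from start to end of the path, where the products remain together as one complex. One starting conformer lies behind the barrier.

Now the distances, one bond at a time. How long is the carbon-oxygen bond that opens? The optimised structures have an O7-C6 distance of 1.46 Å at the reactant end of the path and O7-C6 at 2.22 Å at the saddle point. The guess of 2.30 Å for O7-C6 is 0.08 Å longer than the calculated value.

Lengths are one measure, and a careful reader wants a second. GFN2-xTB provided the Wiberg bond orders. The calculation assigns O7-C6 with a bond order of 0.19 at the saddle and C6-C1 with a bond order of 1.30. Around C2 the acetate unit shows C2-O7 with a bond order of 1.48 and C2-O8 with a bond order of 1.44. The two bonds to H1 show C1-H1 with a bond order of 0.58 and O8-H1 with a bond order of 0.25.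

What of the distances to H1? The new bond to O8 has O8-H1 measuring 1.45 Å in the transition structure and O8-H1 at 0.97 Å at the end of the path. One question remains, and it concerns the bond that H1 gives up. The computed structures have C1-H1 of length 1.08 Å at the reactant end of the path and C1-H1 at 1.23 Å at the transition state. The forecast of 1.28 Å for C1-H1 is 0.05 Å longer than the calculated value. The correction enters the electronic energy only, and the thermal terms are the potential's own.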